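How far did a forecast made from the structures alone land from the calculation on this azide and this alkene?

The forecaster had the drawn structures in front of it, along with the bonds that change, the level and the medium. What it lacked was every number of the calculation. Begin where it began, with the step as drawn: `Clc1ccc([N:9]=[N+:7]=[N-:5])cc1.CS(=O)(=O)[C:6](C)=[CH2:4]>>CS(=O)(=O)[C@:6]1(C)[N:9](c2ccc(Cl)cc2)[N:7]=[N:5][CH2:4]1`. As drawn, from left to right, this step is a 1,3-dipolar cycloaddition of an azide to an alkene. Partner A is `[N-:5]=[N+:7]=[N:9]c1ccc(Cl)cc1`, which bears N5, N7 and N9, and partner B is `[CH2:4]=[C:6](C)S(C)(=O)=O`, which bears C4 and C6.

Read the drawing atom by atom. N9 carries the ring with the chlorine, N5 is the far end of the azide, and N7 sits between them. C6 carries a methyl group and the methylsulfonyl group, while C4 is the methylene end of the alkene. N9-C6 and N5-C4 form, and a ring of five atoms closes.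

The forecaster reasoned that the sulfonyl group would make the alkene electron-poor, and that the azide would act as the nucleophilic component. It expected N5 to reach for the methylene carbon C4. It also expected that bond to be the more advanced one. N9 should lag on its way to C6, the carbon that would become quaternary. The forecaster concluded that N5-C4 should therefore be the shorter bond at the saddle point, and that N9-C6 should be the longer one.

For the height of the barrier, the forecaster reasoned that the azide would have to bend and that the alkene would have to pyramidalize on the way up. It expected the sulfonyl group to lower the barrier somewhat, and it expected the building of a quaternary centre to push the barrier back up. The forecaster judged that the transition state should lie roughly midway along the path, and it concluded that the position would be central.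

Now to what the calculation gives, and first its terms: the level is ωB97M-V/def2-TZVP//B3LYP-D3(BJ)/def2-SVP in the gas phase, the energies are given in electronic energy and a barrier is counted from the complex of the two partners, unless something else is named. The path runs in one stage, and the saddle point carries a single imaginary frequency of 413i cm-1. Reaching that point asks something of each partner: the electronic distortion energy of partner B at B3LYP-D3(BJ)/def2-SVP in the gas phase, 11.2 kcal/mol, is smaller than that of partner A, 23.9 kcal/mol. Against those costs stands an electronic interaction energy of -25.5 kcal/mol between the two distorted partners at the transition state at B3LYP-D3(BJ)/def2-SVP in the gas phase. The step as a whole has a reaction energy that comes to -19.9 kcal/mol between the minima at the two ends of the path, in electronic energy at ωB97M-V/def2-TZVP//B3LYP-D3(BJ)/def2-SVP in the gas phase.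

How high is the climb? The barrier in electronic energy above the complex of the two partners in the gas phase, always with the saddle point and the minima on both sides as optimised at B3LYP-D3(BJ)/def2-SVP, comes to 19.5 kcal/mol at B3LYP-D3(BJ)/def2-SVP, 22.6 kcal/mol at M06-2X/6-31G(d), 18.3 kcal/mol at PBE0-D3(BJ)/def2-SVP, 20.2 kcal/mol at PBE0-D3(BJ)/def2-TZVP and 23.9 kcal/mol at ωB97M-V/def2-TZVP. The blind forecast of 18.0 kcal/mol for the barrier in electronic energy above the complex of the two partners at ωB97M-V/def2-TZVP//B3LYP-D3(BJ)/def2-SVP in the gas phase was 5.9 kcal/mol too low.

Turn next to the geometry of the saddle point. The optimised structure has N9-C6 measuring 2.17 Å at the transition state. The forecast of 2.45 Å for N9-C6 was 0.28 Å too long. The other new bond appears there as N5-C4 measuring 1.99 Å. The forecast of 2.15 Å for N5-C4 was 0.16 Å too long. For comparison, the finished ring has N9-C6 measuring 1.45 Å at the product end of the path and N5-C4 measuring 1.47 Å.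

How far have the electrons moved by the saddle point? The bond orders are of Wiberg's kind, in the IAO basis and the charges are IAO charges, at B3LYP-D3(BJ)/def2-SVP. The two new bonds stand at N9-C6 with a bond order of 0.32 at the transition state and N5-C4 with a bond order of 0.45. The bonds of the old skeleton show N9-N7 with a bond order of 1.40, C6-C4 with a bond order of 1.47 and N5-N7 with a bond order of 2.06. Bond by bond, N9-C6 has made 32% of its change in bond order, and N5-C4 has made 45% of its change in bond order. Across the pair, the two forming bonds have made 38% of their change in bond order on average, with a synchronicity of 0.83 at the transition state. The blind forecast that the transition state would be central does not hold: the saddle point is early.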